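`CC(=O)C[N:6]1CCCC1.C#C[CH2:7][Br:9]`

Notes to self, structures before anything else. The amine carries a saturated five-membered ring with one nitrogen in it. That nitrogen is N6, and its third substituent is a methylene group bearing a ketone, with the carbonyl carbon two bonds from N6. The other molecule is a three-carbon chain: a terminal alkyne joined to C7, a methylene carbon that carries Br9. So C7 has the triple bond next door, the bromine on it and two hydrogens besides.

Reaction as drawn: `CC(=O)C[N:6]1CCCC1.C#C[CH2:7][Br:9]>>C#C[CH2:7][N+:6]1(CC(C)=O)CCCC1.[Br-:9]`. N6-C7 forms and C7-Br9 breaks. On the right N6 has a formal positive charge and Br9 stands alone as the anion, so two neutral molecules give a pair of ions. As drawn, from left to right, this step is a Menshutkin reaction (an amine with an alkyl halide).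

The forecaster reasoned that the two bond changes at a saturated carbon would be coupled, and it expected a single transition state with no intermediate. The forecaster argued that the forming bond would be weaker than the breaking one (a mistaken premise, as a full C-N bond is stronger than a C-Br bond), and it concluded that an ion pair made from neutrals would give a central transition state. The forecaster judged that C7-Br9 would go ahead of N6-C7 in its change. The triple bond next to C7 and the good leaving group should bring the barrier below that of a typical alkyl bromide, while the ketone should raise it a little.

Now along the path, starting at the reactant end. Energies are given in electronic energy at B3LYP-D3(BJ)/ma-def2-SVP (with p functions on hydrogen) in a conductor-like polarizable continuum model of acetonitrile, unless something else is named, and a barrier is counted from the complex of the two partners; the geometries were optimised in that medium too. By bond order is meant the Wiberg bond order in the IAO basis. Take N6-C7 and C7-Br9: at 3% of the stretch of the path in which the bonds change the electronic energy at B3LYP-D3(BJ)/ma-def2-SVP (with p functions on hydrogen) in a conductor-like polarizable continuum model of acetonitrile is 2.1 kcal/mol above the complex of the two partners, with N6-C7 at 2.71 Å (bond order 0.05), C7-Br9 at 2.12 Å (0.83).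

Where does the transition state lie? The transition state comes at 38% of the stretch of the path in which the bonds change. The blind forecast that the transition state would be central does not hold: judged by how far the bond changes have come at the transition state, 37% on average (under 40% early, over 60% late), the transition state is early; the per cent of the stretch says where it lies on the way, which is another measure.

How high is the climb? The calculation gives a barrier of 13.7 kcal/mol in electronic energy above the complex of the two partners at ωB97M-V/def2-TZVP//B3LYP-D3(BJ)/ma-def2-SVP (with p functions on hydrogen) in a conductor-like polarizable continuum model of acetonitrile. Beside it stands a barrier of 6.6 kcal/mol in electronic energy above the complex of the two partners at B3LYP-D3(BJ)/ma-def2-SVP (with p functions on hydrogen) in a conductor-like polarizable continuum model of acetonitrile. The blind forecast of 18.0 kcal/mol for the barrier in electronic energy above the complex of the two partners at B3LYP-D3(BJ)/ma-def2-SVP (with p functions on hydrogen) in a conductor-like polarizable continuum model of acetonitrile lies 11.4 kcal/mol over the calculated value.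

And the shape of the path? The blind forecast that the path would run in one stage holds: the path has a single stage. Now the sequence. The forecast that C7-Br9 would change before N6-C7 along the path has the numbers leaning for it: the bond orders put C7-Br9 ahead, though not by enough on every measure for a firm call.

Then N6-C7 and C7-Br9 once more: at 75% of the stretch of the path in which the bonds change the electronic energy at B3LYP-D3(BJ)/ma-def2-SVP (with p functions on hydrogen) in a conductor-like polarizable continuum model of acetonitrile is 2.4 kcal/mol below the complex of the two partners, with N6-C7 at 1.93 Å (bond order 0.63), C7-Br9 at 2.81 Å (0.13). The point at 75% of that stretch is not the path's end: its energy stands 21.5 kcal/mol above the minimum at the product end of the path. The step shows a reaction energy in electronic energy between the minima at the two ends of the path at B3LYP-D3(BJ)/ma-def2-SVP (with p functions on hydrogen) in a conductor-like polarizable continuum model of acetonitrile that comes to -23.9 kcal/mol.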